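To get from the left side to the right side of `CO[c:7]1[cH:9][cH:6]o[cH:5]1.[CH2:2]=[O:8]>>CO[C:7]1=[CH:9][C@H:6]2O[C@@H:5]1[CH2:2][O:8]2`, which bonds have to be made and which broken?

The step drawn here, read from left to right, is a hetero-Diels-Alder reaction of a diene with a heterodienophile.

Two bonds have to be made, C5-C2 and C6-O8, and no bond is broken outright. On the left stand a furan and formaldehyde. The furan has its ring oxygen between C5 and C6, each of which carries one hydrogen, and a methoxy group on C7, the ring neighbour of C5. Formaldehyde brings C2, with two hydrogens, double-bonded to O8, which carries none. C2-O8 drops to a single bond, C5-C7 and C9-C6 each drop to a single bond, and C7-C9 rises to a double bond. On the right stands one bicycle, with C5 and C6 as its bridgeheads. Three bridges join them: the oxygen of the furan, the pair C7 and C9, and the pair C2 and O8. C6 now bears two oxygens.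

One set of geometries, optimised at B3LYP-D3(BJ)/def2-SVP, serves both levels; by reaction energy is meant the difference between the separate, relaxed molecules of the two sides; all energies are electronic energies in the gas phase. From B3LYP/def2-SVP to B3LYP-D3(BJ)/def2-SVP this step's reaction energy goes from 0.6 kcal/mol to -3.7 kcal/mol: the reaction energy shifts by -4.3 kcal/mol; the two levels give the reaction energy opposite signs. Within the class, over 648 counted steps, the shift has its median at -6.7 kcal/mol; -8.3 kcal/mol to -5.1 kcal/mol holds eight of ten; this step is among those counted and lies over that span. With a further step of this class in hand, take 6.7 kcal/mol off its reaction energy at B3LYP/def2-SVP to estimate the one at B3LYP-D3(BJ)/def2-SVP, usually to within 1.6 kcal/mol, as far as that span reaches from the median; the margin tells how well the one level can stand in for the other in this class, not how accurate either is. On this step: 0.6 kcal/mol less 6.7 kcal/mol gives -6.1 kcal/mol; the value computed at B3LYP-D3(BJ)/def2-SVP is -3.7 kcal/mol, a gap of 2.4 kcal/mol, outside the margin.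

How often such an estimate holds was counted on some computed cases of the class; for further cases it may hold less often.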